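As drawn, `O=[C:3]=[N:8]C/[N:4]=[CH:5]\O` carries two cumulated or isolated double bonds between carbon and nitrogen, held apart by one methylene group. C3 is the carbon of the isocyanate end: it bears a doubly bonded oxygen on one side and N8 on the other. N8 is joined through the methylene carbon to N4, and N4 is doubly bonded to C5, which carries a hydrogen and a hydroxyl group. In the product `O=[C:3]1[N:8]2C[N:4]2[C@H:5]1O` the C5-C3 bond forms and the N4-N8 bond forms. C5-N4 drops to a single bond. N8-C3 drops to a single bond. The product as drawn holds a ring of four atoms and a ring of three atoms, the latter made of the two nitrogens and the methylene carbon, and the new bond between the nitrogens belongs to both rings. The carbonyl oxygen stays on C3 and the hydroxyl group stays on C5.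

What would one anticipate from these drawings alone? The forecaster reasoned that closing both small rings at once, with two nitrogen lone pairs pressed side by side, should make the product costly. It therefore expected a transition state that comes late. The forecaster judged C3 to be the most electrophilic site, and it thought that the hydroxyl oxygen would push electron density toward C5. The forecaster argued that the two nitrogens should have no electronic reason to seek each other, so the carbon-carbon bond was expected to change before the nitrogen-nitrogen bond. The forecaster pictured no intermediate between the two events, that is, a path that would run in one stage. From the two double bonds given up, the two small rings built and the absence of any surrounding medium, the forecaster inferred a barrier that should be very high.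

Two conventions are needed for the walk along the computed path. On the energies, energies are given in electronic energy at B3LYP-D3(BJ)/def2-SVP in the gas phase, unless something else is named, and a barrier is counted from the minimum at the reactant end of the path. On the electronic descriptors, the bond orders are of Wiberg's kind, in the IAO basis and the charges are IAO charges.

The place to look near the reactant end of the stretch is the pair of contacts that are to become bonds: at 27% of the stretch of the path in which the bonds change the electronic energy at B3LYP-D3(BJ)/def2-SVP in the gas phase is 69.5 kcal/mol above the minimum at the reactant end of the path, with C5-C3 at 1.88 Å (bond order 0.30), N4-N8 at 2.12 Å (0.10). The top of the profile comes next, where the calculation finds an 83.2 kcal/mol barrier in electronic energy above the minimum at the reactant end of the path at B3LYP-D3(BJ)/def2-SVP in the gas phase. A single-point energy on the same geometries yields an 81.8 kcal/mol barrier in electronic energy above the minimum at the reactant end of the path at ωB97M-V/def2-TZVP//B3LYP-D3(BJ)/def2-SVP in the gas phase. Regarding the height, the blind forecast of 50.0 kcal/mol for the barrier in electronic energy above the minimum at the reactant end of the path at B3LYP-D3(BJ)/def2-SVP in the gas phase was 33.2 kcal/mol too low.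

Where on the path does this summit stand? The transition state lies at 55% of the stretch of the path in which the bonds change. The blind forecast that the transition state would be late holds: judged by how far the bond changes have come, the transition state is late.

Do the two new bonds change jointly or in turn? As to the sequence, the forecast that C5-C3 would change before N4-N8 along the path holds: along the path C5-C3 changes before N4-N8.

What remains is the product end of the stretch, where the same two distances are again the thing to inspect: at 99% of the stretch of the path in which the bonds change the electronic energy at B3LYP-D3(BJ)/def2-SVP in the gas phase is 73.4 kcal/mol above the minimum at the reactant end of the path, with C5-C3 at 1.52 Å (bond order 0.91), N4-N8 at 1.74 Å (0.80). On the form of the profile as a whole, the blind forecast that the path would run in one stage holds: the path has a single stage.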